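`C[CH2:5][N:4](N)[C:1](N)=O`

Here are the four bonds at stake, C1-H5, C5-H5, N4-C1 and C5-N4, in one drawing: `C[CH2:5][N:4](N)[C:1](N)=O>>C/[CH:5]=[N:4]/N.N[CH:1]=O`. In this step, as in every member of its class, a carbon-hydrogen bond forms, a carbon-hydrogen bond breaks, a carbon-nitrogen bond breaks and a carbon-nitrogen single bond becomes a double bond; the members are steps that start from one molecule, all from two public data sets and recomputed here. The sorting looks at the changing bonds and at which of them share an atom, at nothing beyond in the molecule; the members hold up to 10 non-hydrogen atoms.

The single reactant, `C[CH2:5][N:4](N)[C:1](N)=O`, is a urea with two substituents on one of its nitrogens. That nitrogen is N4, and it bears three groups: the ethyl group through C5, an amino group, and the carbonyl carbon C1. C1 holds the carbonyl oxygen and a second amino group. C5 is the methylene carbon of the ethyl group, with a methyl group and two hydrogens, one of which is H5. One molecule supplies every atom of both products, and no partner enters. C5 and C1 are both attached to N4, so H5 is handed between two carbons that share a neighbour. C5-H5 breaks and C1-H5 forms. N4-C1 breaks in the same step, and C5-N4 rises to a double bond. At the saddle point the reacting atoms C1, H5, C5 and N4 form a ring of four atoms. Two molecules come out of the one. `C/[CH:5]=[N:4]/N` is the hydrazone of acetaldehyde, with C5 now bearing the methyl group and one hydrogen, and N4 bearing the amino group. `N[CH:1]=O` is formamide, where C1 now bears the former H5 in place of N4, beside its oxygen and amino group.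

Measured from the minimum at the reactant end of the path, the two barriers share one level, B3LYP-D3(BJ)/def2-SVP, which also gave geometries and harmonic frequencies; the gas counts as ideal, 1 atm, 298.15 K; in this class one molecule passes through the saddle point. To reach a free energy of activation the electronic barrier is corrected for zero-point energy, for thermal enthalpy and, through minus the temperature times its change, for entropy. A correction of -2.8 kcal/mol leads from this step's barrier of 92.5 kcal/mol in electronic energy to 89.7 kcal/mol in free energy. 83 steps counted for the class: a median correction of -3.5 kcal/mol, four in five between -5.1 kcal/mol and -2.4 kcal/mol; this step's correction lies inside that range. On a further step of the class take 3.5 kcal/mol off the electronic barrier and keep a margin of 1.6 kcal/mol: that held in at least four of five counted steps. Applied here the rule yields 89.0 kcal/mol, the calculation 89.7 kcal/mol; that leaves 0.7 kcal/mol, which is inside the margin.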